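One group separates `CS[C:5](=[S:4])[O:7][c:3]1ccccc1` from `COC(=O)c1cc[c:3]([O:7][C:5](SC)=[S:4])cc1`: the hydrogen member carries a hydrogen on the ring carbon para to C3, and the methoxycarbonyl member carries the ester group there. All the rest is alike, with the sulfur S4 doubly bonded to C5 and the oxygen O7 between C5 and the ring. In both molecules the aryl group migrates from O7 to S4: C3-S4 forms, C3-O7 breaks, O7-C5 rises to a double bond and C5-S4 drops to a single bond. The changed position is neither one of the atoms that gain or lose a bond nor a neighbour of one; it lies across the ring from C3. What does a group at that remote position do to the barrier? What happens to C3-S4 and C3-O7 at the saddle point, and where does the step end?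

To put numbers on these questions: what follows is electronic energy at ωB97M-V/def2-TZVP on geometries from B3LYP-D3(BJ)/def2-SVP in the gas phase, with each barrier counted from the reactant at its lowest located minimum, wherever nothing else is named. For the barrier, from the hydrogen member to the methoxycarbonyl member the barrier in electronic energy above the reactant at its lowest located minimum at ωB97M-V/def2-TZVP//B3LYP-D3(BJ)/def2-SVP in the gas phase goes down by 2.0 kcal/mol, from 41.9 kcal/mol to 39.9 kcal/mol.

Now the saddle point of each member. C3 is the atom at which the aryl group changes partners, and the ring position that was altered faces it across the ring. The next thing to ask is how close S4 has come to C3. The optimised structures have C3-S4 at 2.32 Å at the transition state of the hydrogen member and C3-S4 at 2.29 Å at the transition state of the methoxycarbonyl member. How long is the breaking bond to O7, and how far has each bond at C3 changed? By bond order is meant the Wiberg bond order in the IAO basis, at B3LYP-D3(BJ)/def2-SVP. On these measures, the two members are about the same in the C3-O7 distance, the share of its change in bond order that C3-S4 has made and the share of its change in bond order that C3-O7 has made, all at the transition state. As for the place of the saddle point along the path, the transition state is central in both members.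

Where does the step end? Each aryl group now sits on S4, and C5 carries the double bond to O7, in `CSC(=O)Sc1ccccc1` and in `COC(=O)c1ccc(SC(=O)SC)cc1`. For these two products, the reaction energy in electronic energy between the reactant and the product, each at its lowest located minimum at ωB97M-V/def2-TZVP//B3LYP-D3(BJ)/def2-SVP in the gas phase for the hydrogen member, -14.7 kcal/mol, and that for the methoxycarbonyl member, -14.4 kcal/mol, are about the same. The optimisation behind the geometries carries a barrier for each member as well, and the barrier in electronic energy above the reactant at its lowest located minimum at B3LYP-D3(BJ)/def2-SVP in the gas phase for the hydrogen member, 40.4 kcal/mol, is higher than that for the methoxycarbonyl member, 38.7 kcal/mol.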